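Start with what the drawing shows you. The first reaction is `Cl[C:5]#[N+:3][N-:9]c1ccccc1.C1CC1[CH:4]=[CH2:2]>>Cl[C:5]1=[N:3][N:9](c2ccccc2)[CH2:2][C@@H:4]1C1CC1`, and the second is `Cl[C:5]#[N+:3][N-:9]c1ccccc1.COC[CH:4]=[CH2:2]>>COC[C@@H:4]1[C:5](Cl)=[N:3][N:9](c2ccccc2)[CH2:2]1`. What sits on the reacting atoms? Chlorine is on C5, phenyl is on N9, and N3 stands between them, all alike in both reactions. C2 is a plain methylene end of the double bond in both alkene partners. C4 carries the one group that differs: a cyclopropyl ring in one member, a methoxymethyl chain in the other. Two bonds form, C5-C4 and N9-C2, so the changed group stands directly on an atom that gains a new bond. In the methoxymethyl partner, the oxygen is one carbon removed from C4.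

What might you guess from these structures alone? The forecaster reasoned that the chlorine on C5 would make the linear partner electrophilic. It reasoned that the barrier would respond mainly to how well the substituent raises the occupied pi orbital of the alkene. The bent ring bonds of the cyclopropyl group were expected to overlap with the pi system and act as a donor. The forecaster thought the oxygen of the methoxymethyl group would pull electron density through the methylene. The forecaster concluded that the electronic difference should decide the matter and that the cyclopropyl alkene should have the lower barrier by a definite gap.

Unless the sentence names something else, read every energy as electronic energy at ωB97M-V/def2-TZVP on geometries from B3LYP-D3(BJ)/def2-SVP in the gas phase and every barrier as measured from the separated molecules. Concerning the ordering of the two members, the blind forecast that the cyclopropyl member would have the lower barrier does not hold: the barrier in electronic energy above the separated molecules at ωB97M-V/def2-TZVP//B3LYP-D3(BJ)/def2-SVP in the gas phase for the cyclopropyl member, 4.2 kcal/mol, is higher than that for the methoxymethyl member, 2.9 kcal/mol. The blind forecast of 1.3 kcal/mol for the gap by which the cyclopropyl member would lie below the other, both barriers taken in electronic energy above the separated molecules at ωB97M-V/def2-TZVP//B3LYP-D3(BJ)/def2-SVP in the gas phase, came out 2.6 kcal/mol too large. From one member to the other, the calculation finds that the barrier in electronic energy above the separated molecules at ωB97M-V/def2-TZVP//B3LYP-D3(BJ)/def2-SVP in the gas phase of the methoxymethyl member lies 1.3 kcal/mol below that of the cyclopropyl member.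

Now open the two transition states. The bond orders are of Wiberg's kind, in the IAO basis, at B3LYP-D3(BJ)/def2-SVP. At C4, where the group was changed, the bond to ask about is C5-C4; then comes N9-C2 at the methylene end. How long is each bond, and how far has each come? The two members are about the same in the C5-C4 distance, the N9-C2 distance, the share of its change in bond order that C5-C4 has made and the share of its change in bond order that N9-C2 has made, all at the transition state. Where on the path do the two saddle points stand? The transition state is early in both members. And where does the step end? The reaction energy in electronic energy between the separate, relaxed molecules of the two sides at ωB97M-V/def2-TZVP//B3LYP-D3(BJ)/def2-SVP in the gas phase for the cyclopropyl member, -75.9 kcal/mol, and that for the methoxymethyl member, -76.7 kcal/mol, are about the same. Finally, you can set beside all this that the barrier in electronic energy above the separated molecules at B3LYP-D3(BJ)/def2-SVP in the gas phase for the cyclopropyl member, 0.1 kcal/mol, and that for the methoxymethyl member, -0.8 kcal/mol, are about the same.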